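Student: Can you walk me through how this azide and this alkyne become a single ring?

Tutor: Gladly, and we start with what the drawing tells us. Here is the reaction with its labels: `Fc1ccc([N:7]=[N+:3]=[N-:1])cc1.c1csc([C:6]#[CH:4])c1>>Fc1ccc(-[n:7]2[n:3][n:1][cH:4][c:6]2-c2cccs2)cc1`. Take the azide, `Fc1ccc([N:7]=[N+:3]=[N-:1])cc1`. It holds a chain of three nitrogens. N7 is the nitrogen bonded to the benzene ring, and that ring carries a fluorine atom para to N7. N3 is the middle nitrogen, with the formal positive charge, and N1 is the outer nitrogen, with the formal negative charge. Now the alkyne, `c1csc([C:6]#[CH:4])c1`. C6 and C4 share the triple bond. C6 carries a thiophene ring, joined through the ring carbon next to sulfur, and C4 carries a hydrogen. So the two alkyne carbons bear different groups.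

Now look at the product, `Fc1ccc(-[n:7]2[n:3][n:1][cH:4][c:6]2-c2cccs2)cc1`. Two bonds form, N7-C6 and N1-C4. Each end of the azide chain is now tied to one end of the alkyne. The fluorinated ring stays on N7, the thiophene ring stays on C6, and C4 keeps its hydrogen. The product holds a new ring of five atoms, three nitrogens and two carbons.

As drawn, from left to right, this step is a 1,3-dipolar cycloaddition of an azide to an alkyne.

Two things stay open, and we take each one as the path reaches it. A word on the numbers: unless the sentence names something else, read every energy as electronic energy at B3LYP-D3(BJ)/def2-SVP in the gas phase and every barrier as measured from the complex of the two partners. Bond orders are Wiberg bond orders in the IAO basis.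

Look at the two pairs, N7 with C6 and N1 with C4: at 1% of the stretch of the path in which the bonds change, the electronic energy at B3LYP-D3(BJ)/def2-SVP in the gas phase is 14.3 kcal/mol above the complex of the two partners, with N7-C6 at 2.55 Å (bond order 0.06), N1-C4 at 2.42 Å (0.09).

Where does the transition state lie? The transition state is reached at 26% of the stretch of the path in which the bonds change. The climb to it comes out as a 21.0 kcal/mol barrier at B3LYP-D3(BJ)/def2-SVP in the gas phase, in electronic energy, above the complex of the two partners. Beside it stands a 25.9 kcal/mol barrier at ωB97M-V/def2-TZVP//B3LYP-D3(BJ)/def2-SVP in the gas phase, in electronic energy, above the complex of the two partners.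

How far have the two forming bonds come at that point? At the transition state the two forming bonds stand, on average, at 22% of their change in bond order; under 40% counts as early and over 60% as late, so it is early; the per cent of the stretch measures something else, the place on the way.

Do N7-C6 and N1-C4 change together or one after the other? Along the path N7-C6 lags behind N1-C4. N1-C4 has made half of its change by 43% of the stretch of the path in which the bonds change, and N7-C6 has made half of its change by 63% of that stretch. The path has a single stage.

Back to the pairs N7 with C6 and N1 with C4: at 97% of the stretch of the path in which the bonds change, the electronic energy at B3LYP-D3(BJ)/def2-SVP in the gas phase is 44.9 kcal/mol below the complex of the two partners, with N7-C6 at 1.49 Å (bond order 1.10), N1-C4 at 1.38 Å (1.30).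

At 97% of that stretch the path is not yet at its end: the energy there lies 15.8 kcal/mol above the minimum at the product end of the path. The step as a whole comes to a -60.7 kcal/mol reaction energy at B3LYP-D3(BJ)/def2-SVP in the gas phase, in electronic energy, between the minima at the two ends of the path.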